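Let us begin with the groups on the reacting atoms of `C[C@@H:7]1[C:2](Br)=[CH:8][CH2:3][S:9]1(=O)=O`, as we have it drawn on the board. C7 carries a methyl group and one hydrogen, and it is bonded to S9 and to C2. C2 carries the bromine and is double-bonded to C8. C8 carries one hydrogen. C3 is a methylene group bonded to C8 and to S9. Sulfur carries two oxygens, and the drawing shows a five-membered ring. Its mirror image, `C[C@H:7]1[C:2](Br)=[CH:8][CH2:3][S:9]1(=O)=O`, differs in the sense of the stereocentre at C7 and in nothing else.

Now the fork. We write the E-alkene path as `C[C@@H:7]1[C:2](Br)=[CH:8][CH2:3][S:9]1(=O)=O>>C/[CH:7]=[C:2](/Br)[CH:8]=[CH2:3].O=[S:9]=O` and the Z-alkene path as `C[C@H:7]1[C:2](Br)=[CH:8][CH2:3][S:9]1(=O)=O>>C/[CH:7]=[C:2](\Br)[CH:8]=[CH2:3].O=[S:9]=O`. The reactants drawn here are mirror images, but either enantiomer can take either of the paths. On each of them, C7-S9 breaks and C3-S9 breaks. C7-C2 rises to a double bond, C8-C3 rises to a double bond, and C2-C8 drops to a single bond. The bonds are the same on both paths. What tells them apart is the name of the diene: `C=C/C(Br)=C\C`, the E-alkene, or `C=C/C(Br)=C/C`, the Z-alkene, each beside `O=S=O`.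

What would we expect from these structures alone? The forecaster assumed that the two carbons losing sulfur would turn in a disrotatory sense. The forecaster reasoned that the methyl group on C7 would have to turn inward toward the inner hydrogen on C3 or outward away from it. The forecaster inferred that the E-alkene would need the inward turn and the Z-alkene the outward turn. An inward methyl group should be pushed toward the inner hydrogen on C3 in the transition state. An outward methyl group should swing into open space. The forecaster judged that the bromine on C2 would hardly tell the two turns apart. The forecaster expected that the Z-alkene path would have the lower barrier. The forecaster expected that the inward methyl group would set the size of the gap.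

Energies are given in electronic energy at ωB97M-V/def2-TZVP//B3LYP-D3(BJ)/def2-SVP in the gas phase, unless something else is named, and a barrier is counted from the reactant at its lowest located minimum. Concerning the two barriers, the blind forecast that the Z-alkene path would have the lower barrier holds: the barrier in electronic energy above the reactant at its lowest located minimum at ωB97M-V/def2-TZVP//B3LYP-D3(BJ)/def2-SVP in the gas phase on the E-alkene path, 38.3 kcal/mol, is higher than that on the Z-alkene path, 32.9 kcal/mol. The blind forecast of 3.0 kcal/mol for the gap by which the Z-alkene path would lie below the other, both barriers taken in electronic energy above the reactant at its lowest located minimum at ωB97M-V/def2-TZVP//B3LYP-D3(BJ)/def2-SVP in the gas phase, came out 2.4 kcal/mol too small. The Z-alkene path is favoured over the E-alkene path, of the paths computed, and the barrier in electronic energy above the reactant at its lowest located minimum at ωB97M-V/def2-TZVP//B3LYP-D3(BJ)/def2-SVP in the gas phase of the Z-alkene path lies 5.4 kcal/mol below that of the E-alkene path.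

Now we walk up to the saddle points themselves and look at the bonds that are breaking there. By bond order is meant the Wiberg bond order in the IAO basis, at B3LYP-D3(BJ)/def2-SVP. The transition state is central in both paths. The two paths are about the same in the mean share of their change in bond order that the two breaking bonds have made and the synchronicity, all at the transition state. What we can still set apart are the distances. The optimised structure of the one path has C7-S9 at 2.25 Å and C3-S9 at 2.46 Å at the E-alkene transition state, and its rival has C7-S9 at 2.20 Å and C3-S9 at 2.41 Å at the Z-alkene transition state. Bond by bond, C7-S9 at the Z-alkene transition state, 2.20 Å, is shorter than that bond at the E-alkene transition state, 2.25 Å, and C3-S9 at the Z-alkene transition state, 2.41 Å, is shorter than that bond at the E-alkene transition state, 2.46 Å.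

Then we step past the saddle points to the separate molecules on the two product sides. The reaction energy in electronic energy between the separate, relaxed molecules of the two sides at ωB97M-V/def2-TZVP//B3LYP-D3(BJ)/def2-SVP in the gas phase on the Z-alkene path, 15.6 kcal/mol, is lower than that on the E-alkene path, 17.4 kcal/mol. The same two saddle points have one further pair of barriers, from the method that gave us the geometries. The barrier in electronic energy above the reactant at its lowest located minimum at B3LYP-D3(BJ)/def2-SVP in the gas phase on the E-alkene path, 23.5 kcal/mol, is higher than that on the Z-alkene path, 19.4 kcal/mol.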